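Of the bonds made and broken, `COC(=O)c1ccc([C:8]#[N+:5][N-:2][C:6](C)=[O:4])cc1>>COC(=O)c1ccc(-[c:8]2[n:5][n:2][c:6](C)[o:4]2)cc1` has one: C8-O4, which forms. As drawn, from left to right, this step is a ring closure of an N-acyl nitrile imine to a 1,3,4-oxadiazole.

In the reactant, C8 has two partners: a benzene ring on one side and, through a triple bond, N5 on the other. N5 bears a formal positive charge and its neighbour N2 a formal negative charge. N2 is bonded in turn to C6, the carbonyl carbon of an acetyl group, and the oxygen of that carbonyl is O4. The five atoms C8, N5, N2, C6 and O4 form an open chain in the reactant, and the new bond C8-O4 joins its two ends into a five-membered ring. C8-N5 is a triple bond in the reactant; in the product ring, written with alternating bonds, it is a double bond. C6-O4 drops to a single bond, which leaves O4 bonded to two carbons, C6 and C8. N2-C6 rises to a double bond. The product carries a formal charge on neither N5 nor N2. C6 bears a methyl group on both sides of the arrow, and the benzene ring on C8 bears a methyl ester group in the para position.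

Barriers are heights above the reactant at its lowest located minimum; the structures are the gas-phase ones throughout, and a solvent model is laid on them in single-point calculations; every barrier here is an electronic energy at B3LYP-D3(BJ)/def2-SVP. The barrier of this step is 6.0 kcal/mol in the gas phase, 7.3 kcal/mol in a conductor-like polarizable continuum model of acetonitrile, a shift of +1.3 kcal/mol with the change of medium. With 134 steps of this class counted, this change of medium moves the barrier by +1.5 kcal/mol in the median; +0.6 kcal/mol to +1.9 kcal/mol covers eight of ten steps; this step belongs to those counted and lies within that span. If a further step of this class is in question, the estimate of the barrier in the conductor-like model of acetonitrile is the value in the gas phase plus 1.5 kcal/mol; the margin that goes with the estimate is 0.9 kcal/mol (so far does the span reach from its median); the margin takes up the spread of the shift: how near a continuum model comes to a real solvent is another matter; with 0.9 kcal/mol of margin on 1.5 kcal/mol, eight cases of ten share the sign of the shift, while its size runs from +0.6 kcal/mol to +1.9 kcal/mol. This step's barrier by the rule is 6.0 kcal/mol plus 1.5 kcal/mol, which is 7.5 kcal/mol; the calculation in the conductor-like model of acetonitrile gives 7.3 kcal/mol; the two lie 0.2 kcal/mol apart, inside the margin; the barrier in the gas phase, left as it is, lies 1.3 kcal/mol from the value computed in the conductor-like model of acetonitrile.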